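On seeing the structures, the forecaster thought at once of a small ring of reacting atoms, and it reasoned that the imine nitrogen and its hydrogen would stay outside it. Let us put the reaction on the board so that we all look at the same thing: `[H]/N=[C:4](/C)[CH2:7][CH2:6][O:1]C>>[CH2:6]=[CH2:7].[H]/N=[C:4](/C)[O:1]C`. The reactant is `[H]/N=[C:4](/C)[CH2:7][CH2:6][O:1]C`, and the products are `[CH2:6]=[CH2:7]` and `[H]/N=[C:4](/C)[O:1]C`. Reading the drawn structures, C4-O1 forms, C7-C4 breaks and C6-O1 breaks. Between C6 and C7 a single bond is drawn in the reactant and a double bond in the ethylene product.

Now the reasoning of the forecast. The forecaster argued that a four-centre exchange with poorly aligned orbitals should be costly. It reasoned that the imine carbon would help somewhat by taking up electron density from the incoming oxygen, and that the nitrogen lone pair could steady positive character at that carbon. The forecaster judged that such charge separation would bring limited relief without a surrounding medium. The methyl group on the imine carbon was thought to add nothing decisive. From all this the forecaster expected a high barrier.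

For the geometry, the forecaster reasoned that both breaking bonds should be stretched but not severed, since the new bonding would have to be partly in place to compensate. It expected the breaking carbon-carbon bond to be the more stretched of the two, because it thought that carbon-carbon bonds would give up more reluctantly than the carbon-oxygen bond of an ether. On the position of the transition state, the forecaster argued that the bonds traded in and the bonds received should be roughly balanced in energy, so it expected a transition state that would sit centrally between the two sides.

The RGD1 data set reports no path followed from this saddle point at a DFT level; it assigned the saddle point to this reaction with a trained classifier. The saddle point and the energies are the set's: electronic energies at B3LYP-D3/TZVP in the gas phase, each side as the set optimised it, each molecule on its own. Ours, at B3LYP-D3(BJ)/def2-SVP on the set's geometries, are the bond orders (Wiberg, IAO basis) and the IAO charges.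

We begin with the geometry of the four-membered ring of reacting atoms. For the carbon-carbon bond that breaks, the optimised saddle point has C7-C4 measuring 1.99 Å at the transition state. Against that number, the forecast of 2.10 Å for C7-C4 is 0.11 Å longer than the calculated value and counts as a hit. We turn next to the ether bond, and here we find C6-O1 measuring 1.91 Å. The forecast of 2.00 Å for C6-O1 is 0.09 Å longer than the calculated value and counts as a hit. The remaining side of the ring, the new bond from oxygen to the imine carbon, shows C4-O1 measuring 1.74 Å.

Lengths are one way of reading the picture; bond orders are another. In the computed bond orders, the bond order of C7-C4 at the transition state, 0.45, and that of C6-O1, 0.41, are about the same. The new bond comes with a bond order of 0.54 for C4-O1 at the transition state, and the ethylene fragment with a bond order of 1.37 for C6-C7. How far has each bond come between the reactant picture and the product picture? Taking them one by one: C4-O1 stands at 52% of its change in bond order at the transition state, C7-C4 stands at 54% of its change in bond order, and C6-O1 stands at 58% of its change in bond order. For the two bonds at the imine carbon, at the transition state, C7-C4 and C4-O1 are about equally far along. As a single measure of evenness we have a synchronicity of 0.97 at the transition state. On average the three forming and breaking bonds stand at 55% of their change in bond order at the transition state. On where the saddle point sits: the blind forecast that the transition state would be central holds: the saddle point is central.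

That leaves the energies, which we write at the bottom of the board. For the two sides, the calculation gives a reaction energy of 12.1 kcal/mol. At this level, with the products taken separately, the reaction lies uphill of the rough balance that the forecaster expected. Seen from ethylene and the imidate, there is a reverse barrier above the separate products that comes to 62.2 kcal/mol. In the forward direction we read a barrier above the reactant that comes to 74.3 kcal/mol. And here the blind forecast of 60.0 kcal/mol for the barrier lies 14.3 kcal/mol under the calculated value.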